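`CC[N+:1](=[CH2:2])[O-:5].C[C:9]([N+](=O)[O-])=[CH2:8]>>CC[N:1]1[CH2:2][CH2:8][C@@:9](C)([N+](=O)[O-])[O:5]1`

`COC(=O)C[N+:1](=[CH2:2])[O-:5].C[C:9]([N+](=O)[O-])=[CH2:8]>>COC(=O)C[N:1]1[CH2:2][CH2:8][C@@:9](C)([N+](=O)[O-])[O:5]1`

The two reactions drawn here belong to one class: read from left to right, each is a 1,3-dipolar cycloaddition of a nitrone to an alkene.

Both reactions use the same alkene and the same nitrone core. The alkene has a methylene end, C8, double-bonded to C9, and C9 carries a methyl group and a nitro group. In the nitrone, the methylene carbon C2 is double-bonded to N1, which has a formal positive charge and also holds O5, with a formal negative charge. In both members two bonds form: C2-C8 joins the methylene ends of the two molecules, and O5-C9 joins the nitrone oxygen to the substituted alkene carbon. No bond breaks outright as drawn: C2-N1 drops to a single bond and C8-C9 drops to a single bond. The one group that differs sits on N1. The ethyl member has an ethyl group there, and the (methoxycarbonyl)methyl member has a methylene carrying a methyl ester. N1 forms no new bond itself; it stands next to C2 and O5, the two nitrone atoms that do, and the ester carbonyl stands one carbon away from N1. Each product is a saturated five-membered ring, running N1, C2, C8, C9, O5, with the formal charges gone; the group on N1 stays in place, and C9 keeps its methyl and nitro groups beside O5 and C8.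

Either member's barrier starts from the separated molecules; every barrier below is an electronic energy in the gas phase; each structure is the one optimised at B3LYP-D3(BJ)/def2-SVP, whatever the level of its energy; a gap is called only where it is larger than 1.0 kcal/mol. Each member's transition state is the exo one; the endo paths are not compared here. For the ethyl member the barrier at M06-2X/def2-TZVP is 8.7 kcal/mol, for the (methoxycarbonyl)methyl member it is 7.2 kcal/mol; the gap is 1.5 kcal/mol, and the lower barrier is the (methoxycarbonyl)methyl member's. The ethyl member's barrier stands at 8.3 kcal/mol and the (methoxycarbonyl)methyl member's at 6.7 kcal/mol at ωB97M-V/def2-TZVP; the gap is 1.6 kcal/mol, and the lower barrier is the (methoxycarbonyl)methyl member's. The barriers move by -0.4 kcal/mol for the ethyl member and by -0.5 kcal/mol for the (methoxycarbonyl)methyl member between M06-2X/def2-TZVP and ωB97M-V/def2-TZVP; the (methoxycarbonyl)methyl member's barrier less the ethyl member's makes a gap of -1.5 kcal/mol before the change and of -1.6 kcal/mol after, a move of 0.1 kcal/mol. Taking the counted pairs of the class together, 268 pairs of 330 reactions, a barrier's move has a median size of 0.7 kcal/mol, a gap's move one of 0.2 kcal/mol, and eight of ten gaps move by no more than 0.5 kcal/mol; of the 170 pairs whose gap is called at M06-2X/def2-TZVP, the order at ωB97M-V/def2-TZVP is the same in 159, the reverse in none and too close to call in 11; the count takes in this pair too. For a further pair of this class, the gap at M06-2X/def2-TZVP carries over to ωB97M-V/def2-TZVP as it is, within 0.5 kcal/mol in eight cases of ten; a barrier by itself moves by 0.7 kcal/mol in the median, at least twice as far as a gap (0.2 kcal/mol); these numbers leave aside how near either level comes to the truth. The gap of this pair moves by 0.1 kcal/mol, which lies within the 0.5 kcal/mol that covers eight cases of ten; the pair's order holds: the (methoxycarbonyl)methyl member has the lower barrier at M06-2X/def2-TZVP and at ωB97M-V/def2-TZVP.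

How often such an estimate holds was counted on some computed cases of the class; for further cases it may hold less often.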